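`[CH:6]#[N+:5][NH-:4].Fc1cc(F)cc([C:3]#[CH:8])c1>>Fc1cc(F)cc(-[c:3]2[cH:6][n:5][nH:4][cH:8]2)c1`

`[CH:6]#[N+:5][NH-:4].c1coc([C:3]#[CH:8])n1>>c1coc(-[c:3]2[cH:6][n:5][nH:4][cH:8]2)n1`

The two reactions shown share their class: either one, taken from left to right as drawn, is a 1,3-dipolar cycloaddition of a nitrile imine to an alkyne.

Both reactions have the same molecule on the left-hand side: C6, which carries one hydrogen, is triple-bonded to N5, and N5 is joined to N4, which also carries one hydrogen. N5 bears a formal positive charge and N4 a formal negative charge. Its partner on that side is a terminal alkyne, with C3 triple-bonded to C8 and one hydrogen on C8. Each right-hand side is a single neutral molecule containing a five-membered ring, in which C3, C6, N5, N4 and C8 stand in that order. Two bonds form, C6-C3 and N4-C8, and these close the ring. The triple bonds between C6 and N5 and between C3 and C8 are gone, and both atom pairs are ring bonds on the right-hand side. The formal charges are gone as well.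

The one changed group sits directly on C3, an atom whose bonds change. On the left-hand side it is on an alkyne carbon; on the right-hand side it is on the ring carbon between C6 and C8. In the 3,5-difluorophenyl member, this group is a benzene ring with its two fluorine atoms further off, at the two meta positions. In the oxazol-2-yl member, it is an oxazole ring attached through the carbon between its oxygen and its nitrogen.

The four numbers rest on the structures optimised at B3LYP-D3(BJ)/def2-SVP, on which the harmonic frequencies are computed at the same level; what is compared throughout is the reaction energy at B3LYP-D3(BJ)/def2-SVP in the gas phase; a difference of 1.0 kcal/mol or less is too close to call; above that, the lower reaction energy is the more negative or less positive one; one definition serves both members: right-hand side less left-hand side, taken between the separate, relaxed molecules of the two sides; each free energy is that of ideal gases at 1 atm and 298.15 K; a product that is one molecule has less free motion than the two reactants had, and only the free energy counts that loss of entropy.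

In electronic energy, -110.3 kcal/mol is computed as the reaction energy of the 3,5-difluorophenyl member, -115.3 kcal/mol as that of the oxazol-2-yl member; the difference comes to 5.0 kcal/mol, and the lower value belongs to the oxazol-2-yl member.

For the reaction energy in free energy the calculation returns -91.4 kcal/mol for the 3,5-difluorophenyl member and -95.7 kcal/mol for the oxazol-2-yl member: the oxazol-2-yl member is lower in reaction energy by 4.3 kcal/mol.

Run the oxazol-2-yl member's reaction forwards and the 3,5-difluorophenyl member's backwards, on paper: the energy of that exchange is the oxazol-2-yl member's reaction energy less the 3,5-difluorophenyl member's.

From electronic energy to free energy, +18.9 kcal/mol is the shift of the 3,5-difluorophenyl member's reaction energy and +19.6 kcal/mol that of the oxazol-2-yl member's; the difference reads -5.0 kcal/mol in electronic energy and -4.3 kcal/mol in free energy and so changes by 0.7 kcal/mol.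

In this class, where 190 pairs of 199 reactions are counted, a reaction energy shifts by 19.4 kcal/mol in the median, a difference by 0.5 kcal/mol (sizes only); eight in ten differences change by 1.0 kcal/mol at most; of 136 pairs with a lower member in electronic energy, that member is still the lower in free energy in 130, the other one in 1, and the call is too close in 5; the pairs counted for the class include this pair.

For a pair of the class that was not counted, estimate the difference in free energy by the one in electronic energy; eight times out of ten the two lie within 1.0 kcal/mol; the ranking is kept in 130 of 136 ranked pairs; single reaction energies are shifted at least twice as much, 19.4 kcal/mol against 0.5 kcal/mol in the median; the counts compare one setting with the other and give no verdict on the harmonic treatment.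

Held against that rule, this pair's difference changes by 0.7 kcal/mol, within the rule's 1.0 kcal/mol; in electronic energy as in free energy, the lower reaction energy belongs to the oxazol-2-yl member.

How often such an estimate holds was counted on some computed cases of the class; for further cases it may hold less often.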